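In `C=CC[N+:2](=[CH2:9])[O-:8].C[C:4](C=O)=[CH2:5]>>C=CC[N:2]1[CH2:9][CH2:5][C@@:4](C)(C=O)[O:8]1`, two new bonds have to be made, C9-C5 and O8-C4, and nothing breaks outright as drawn. What gives way is bond order: C9-N2 drops to a single bond and C5-C4 drops to a single bond. N2-O8 is drawn as a single bond on both sides.

What does the nitrone bring? In `C=CC[N+:2](=[CH2:9])[O-:8]`, N2 is doubly bonded to the methylene carbon C9 and singly bonded to O8. N2 bears the formal plus charge and O8 the formal minus charge, and the third substituent on N2 is an allyl group. The three atoms C9, N2 and O8 form a chain, and its two ends, C9 and O8, are the atoms that take up the new bonds.

What does the enal bring? In `C[C:4](C=O)=[CH2:5]`, C5 is a terminal methylene carbon doubly bonded to C4, and C4 also carries a methyl group and a formyl group. C5 and C4 are the two atoms that meet the ends of the chain.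

Which end goes to which? As drawn, C9 ends up on the methylene carbon C5, and O8 ends up on C4, the carbon with the two substituents.

What stands at the end of the step? `C=CC[N:2]1[CH2:9][CH2:5][C@@:4](C)(C=O)[O:8]1` has a ring of five atoms, N2, C9, C5, C4 and O8 in that order. N2 and O8 carry no formal charge here. C4 now holds O8, C5, the methyl group and the formyl group, and it is a stereocentre. The allyl double bond and the formyl group come through the step as they were drawn.

What shape does the step take on the way there? At the saddle point the reacting atoms form a ring of five atoms, and the arrangement is exo, with the formyl C=O s-cis to the reacting C5-C4 double bond.

How high is that saddle point?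

Energies are electronic, at B3LYP-D3(BJ)/def2-SVP; the barrier is counted from the complex of the two partners; each number in a solvent rests on single points at the gas-phase geometries and is set against the gas phase; 0.5 kcal/mol or less counts as about the same. The calculation gives this step a barrier of 11.2 kcal/mol in the gas phase.

For acetonitrile, the conductor-like model lowers the barrier by 0.5 kcal/mol; SMD lowers it by 1.0 kcal/mol: the first counts as about the same as in the gas phase. For toluene, the conductor-like model lowers the barrier by 0.2 kcal/mol; SMD lowers it by 0.6 kcal/mol: the first counts as about the same as in the gas phase. Acetonitrile and toluene leave the barrier about where the other does, 0.3 kcal/mol apart, both in the conductor-like model.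

Charges are IAO charges. The labelled atoms are N2, C9 and O8 of the nitrone and C4 and C5 of the enal; at them C9-C5 and O8-C4 form, and C9-N2 and C5-C4 drop to a single bond. At the transition state the labelled atoms bear 0.22 e less charge, signs aside, than at the reactant end of the path. Take 100 steps computed alike whose labelled atoms bear over 0.10 e less charge, signs aside, at the transition state: acetonitrile in the conductor-like model lowers the barrier in 31 of them, leaves it about the same in 36 and raises it in 33; this step is among the 36 with about the same barrier; in SMD acetonitrile lowers this step's barrier.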